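`c1ccc([C@@H:2]2[CH:5]=[CH:4][S:3]2)cc1`

The phenyl group sits on C2, the only saturated carbon of the ring, and C2 carries one hydrogen besides. C2 is bonded to S3 on one side and to C5 on the other. C5 is joined by a double bond to C4, each of these two carbons bears one hydrogen, and C4 is bonded to S3. The sulfur carries no substituent. The drawn ring has four members, and C2 is drawn as a stereocentre.

The step as drawn is `c1ccc([C@@H:2]2[CH:5]=[CH:4][S:3]2)cc1>>c1ccc(/[CH:2]=[CH:5]/[CH:4]=[S:3])cc1`.

As drawn, from left to right, this step is a four-electron ring opening of a 2H-thiete.

Reading the two sides against each other, S3-C2 breaks. S3-C4 rises to a double bond, C5-C2 rises to a double bond, and C4-C5 drops to a single bond. The drawn product is an open chain that runs from the phenyl group through C2, C5 and C4 to S3, with the sulfur at its end, bonded to C4 alone. The stereocentre is gone, and the phenyl group and C4 are drawn trans across the new C5-C2 double bond.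

The forecaster reasoned that this opening should be easier than that of an all-carbon ring of the same size. It argued that the long and relatively weak bonds of sulfur to carbon should ease the stretching of S3-C2. The phenyl group on C2 was thought to help as well, since it should delocalize the radical and allylic character developing at C2. The forecaster expected a product conjugated from the phenyl group to S3, and it expected the opening to be only moderately exothermic, since the new carbon-sulfur double bond should be of no special strength. The forecaster inferred a saddle point roughly midway along the path with S3-C2 stretched yet unbroken. It pictured the twisting of the ring ends and the cleavage of that bond as one concerted event. The forecaster concluded that the path would run in a single stage through a central transition state, and it reasoned its way to a figure for the barrier.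

The calculated path can now be walked from the reactant end. What follows is electronic energy at B3LYP-D3(BJ)/def2-SVP in the gas phase wherever nothing else is named, with each barrier counted from the minimum at the reactant end of the path. The charges are IAO charges and the bond orders are of Wiberg's kind, in the IAO basis. At each point two things are worth reading beside the energy: the length of S3-C2 and the bond order it retains. This account stays with that one bond, the one that is drawn as broken.

On the climb, the molecule is looked at where the ring bond to the phenyl-bearing carbon has begun to stretch. 28% into the stretch of the path in which the bonds change, the electronic energy at B3LYP-D3(BJ)/def2-SVP in the gas phase stands at 10.1 kcal/mol above the minimum at the reactant end of the path; S3-C2 is 2.22 Å long (bond order 0.79).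

Where on the path does the saddle point lie, and how high is it? The transition state comes at 58% of the stretch of the path in which the bonds change. The calculation finds a 14.3 kcal/mol barrier in electronic energy above the minimum at the reactant end of the path at B3LYP-D3(BJ)/def2-SVP in the gas phase. Beside it stands a 21.9 kcal/mol barrier in electronic energy above the minimum at the reactant end of the path at ωB97M-V/def2-TZVP//B3LYP-D3(BJ)/def2-SVP in the gas phase.

Concerning the height, the blind forecast of 22.0 kcal/mol for the barrier in electronic energy above the minimum at the reactant end of the path at B3LYP-D3(BJ)/def2-SVP in the gas phase was 7.7 kcal/mol too high. The blind forecast that the transition state would be central holds: judged by how far the bond changes have come, the transition state is central. As for the shape of the profile, the forecast that the path would run in one stage holds: the path has a single stage.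

Beyond the saddle point, the same bond is the thing to examine again, now on the product side of the barrier. 76% into the stretch of the path in which the bonds change, the electronic energy at B3LYP-D3(BJ)/def2-SVP in the gas phase stands at 12.3 kcal/mol above the minimum at the reactant end of the path; S3-C2 is 2.62 Å long (bond order 0.31).

At 76% of that stretch the path is not yet at its end: the energy there lies 25.4 kcal/mol above the minimum at the product end of the path. The step has a reaction energy of -13.1 kcal/mol in electronic energy between the minima at the two ends of the path at B3LYP-D3(BJ)/def2-SVP in the gas phase. This step's reaction energy is better taken from ωB97M-V/def2-TZVP, which on the same geometries gives -5.1 kcal/mol.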